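`[CH2:6]=[N+:2]=[N-:3].CC[C:9](C)=[CH2:7]`

C6-C7 and N3-C9 are the bonds to be made in `[CH2:6]=[N+:2]=[N-:3].CC[C:9](C)=[CH2:7]>>CC[C@:9]1(C)[N:3]=[N:2][CH2:6][CH2:7]1`. As drawn, from left to right, this step is a 1,3-dipolar cycloaddition of a diazo compound to an alkene. Diazomethane, `[CH2:6]=[N+:2]=[N-:3]`, is a chain of three heavy atoms: C6 carries two hydrogens and is doubly bonded to N2, which bears the formal positive charge, and N2 is doubly bonded to N3, which bears the formal negative charge. In the alkene, `[CH2:7]=[C:9](C)CC`, C7 is a methylene end with two hydrogens, and C9 carries a methyl and an ethyl group. The product, `CC[C@@:9]1(C)[CH2:7][CH2:6][N:2]=[N:3]1`, is a five-membered ring that runs N3, N2, C6, C7, C9 and has no formal charges. On the product side no bond is gone outright: C6-N2 drops to a single bond, and C7-C9 drops to a single bond. C9 carries four different groups in the ring, namely N3, C7, the methyl and the ethyl, and is drawn with one configuration. By reaction energy is meant the difference between the separate, relaxed molecules of the two sides; both levels are run on one set of geometries, from B3LYP-D3(BJ)/def2-SVP; the energies are electronic, in the gas phase. For this step the calculation gives a reaction energy of -28.6 kcal/mol at B3LYP/def2-SVP and of -35.0 kcal/mol at B3LYP-D3(BJ)/def2-SVP: a shift of -6.4 kcal/mol. Among the 719 steps counted for this class, the median shift is -7.8 kcal/mol and eight of ten fall between -9.7 kcal/mol and -6.3 kcal/mol; among those counted, this step lies inside that span. On a further step of the class, its reaction energy at B3LYP/def2-SVP less 7.8 kcal/mol stands for the one at B3LYP-D3(BJ)/def2-SVP, give or take 1.9 kcal/mol (how far the span above reaches from its median); such a margin covers the move from one level to the other and says nothing of the error left at the second. On this step: -28.6 kcal/mol less 7.8 kcal/mol gives -36.4 kcal/mol, where B3LYP-D3(BJ)/def2-SVP gives -35.0 kcal/mol, a gap of 1.4 kcal/mol, inside the margin.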